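A: The bonds to be made and broken in `C/[C:5](=[N:4]\O)[CH:6](O)[CH:8](N)[CH3:9]>>C/[C:5]([NH:4]O)=[CH:6]/O.N[CH:8]=[CH2:9]` are these: N4-H9 forms, C9-H9 breaks, C6-C8 breaks.

B: That is one bond made and two broken. What happens to the bonds that stay?

A: C8-C9 rises to a double bond. C6-C5 rises to a double bond. C5-N4 drops to a single bond. Read off the drawing, the hydrogen H9 leaves the methyl carbon C9 and ends up on N4.

B: And what comes out?

A: Two molecules, `C/[C:5](=[CH:6]/O)[NH:4]O` and `[CH2:9]=[CH:8]N`. One keeps C5, C6 and N4, the other keeps C8 and C9.

B: Which groups ride along on these atoms?

A: C5 carries a methyl group, C6 a hydroxyl group, C8 an amino group, and N4 a hydroxyl group of its own. Those four groups stay where they are in the products.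

B: Trace the atoms that take part. What do they make?

A: Going round from H9 we meet N4, C5, C6, C8 and C9, and from C9 we are back at H9. The reacting atoms form a ring of six atoms at the transition state.

B: So three questions stay open. Where on the path does the transition state lie? How high is it? And do C9-H9, N4-H9 and C6-C8 change as one, or one after the other?

A: Let us walk the path. What follows is electronic energy at B3LYP-D3(BJ)/def2-SVP in the gas phase wherever nothing else is named, with each barrier counted from the minimum at the reactant end of the path. The bond orders are of Wiberg's kind, in the IAO basis and the charges are IAO charges.

B: Then watch N4-H9, C9-H9 and C6-C8. Where do these three stand at a point on the climb?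

A: 25% into the stretch of the path in which the bonds change, the electronic energy at B3LYP-D3(BJ)/def2-SVP in the gas phase stands at 29.7 kcal/mol above the minimum at the reactant end of the path; N4-H9 is 1.97 Å long (bond order 0.05), C9-H9 is 1.10 Å long (0.91), C6-C8 is 2.03 Å long (0.66).

B: Next look at the transition state. Where does it lie?

A: The transition state lies at 71% of the stretch of the path in which the bonds change, and judged by how far the bond changes have come, the transition state is central.

B: What do the three bonds show at that saddle point?

A: 71% into the stretch of the path in which the bonds change, the electronic energy at B3LYP-D3(BJ)/def2-SVP in the gas phase stands at 49.1 kcal/mol above the minimum at the reactant end of the path; N4-H9 is 1.39 Å long (bond order 0.38), C9-H9 is 1.31 Å long (0.52), C6-C8 is 2.60 Å long (0.19).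

B: And the height of the barrier?

A: The calculation gives a barrier of 49.1 kcal/mol in electronic energy above the minimum at the reactant end of the path at B3LYP-D3(BJ)/def2-SVP in the gas phase. Beside it stands a barrier of 58.8 kcal/mol in electronic energy above the minimum at the reactant end of the path at ωB97M-V/def2-TZVP//B3LYP-D3(BJ)/def2-SVP in the gas phase.

B: Now the sequence. Take the two bonds at H9. Do they move as a pair?

A: Along the path C9-H9 and N4-H9 change together. In the calculation, C9-H9 is half changed at 71% of the stretch of the path in which the bonds change, and N4-H9 is half changed at 72% of that stretch.

B: And C6-C8, where does it stand against those two?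

A: Along the path C6-C8 changes before N4-H9, and along the path C6-C8 changes before C9-H9. C6-C8 is half changed at 45% of the stretch of the path in which the bonds change.

B: How many stages does the path have?

A: Along the path the bonds change in one stage.

B: Go on beyond the transition state, to the last point we take. What do the three bonds show there?

A: 99% into the stretch of the path in which the bonds change, the electronic energy at B3LYP-D3(BJ)/def2-SVP in the gas phase stands at 34.4 kcal/mol above the minimum at the reactant end of the path; N4-H9 is 1.04 Å long (bond order 0.82), C9-H9 is 1.88 Å long (0.08), C6-C8 is 2.82 Å long (0.03). The point at 99% of that stretch is not the path's end: its energy stands 7.7 kcal/mol above the minimum at the product end of the path. The step has a reaction energy of 26.7 kcal/mol in electronic energy between the minima at the two ends of the path at B3LYP-D3(BJ)/def2-SVP in the gas phase.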